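In `O=[N+]([O-])c1ccc(-[c:4]2[o:5][c:2](=O)[s:8][n:1]2)o1>>O=[C:2]=[O:5].O=[N+]([O-])c1ccc([C:4]#[N+:1][S-:8])o1`, a furan ring bearing a nitro group sits on C4, and a carbonyl oxygen sits on C2. The step drawn here, read from left to right, is a loss of carbon dioxide from a 1,3,4-oxathiazol-2-one to a nitrile sulfide.

What is the molecule on the left? The reactant `O=[c:2]1[o:5][c:4](-c2ccc([N+](=O)[O-])o2)[n:1][s:8]1` contains a five-membered ring of two carbons, one oxygen, one sulfur and one nitrogen. Going round it, C4 is joined to O5, O5 to C2, C2 to S8, S8 to N1, and N1 to C4 by a double bond. The furan is joined to C4 through a carbon next to its ring oxygen, and the nitro group stands on the other carbon next to that oxygen.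

What stands on the right? The first product, `O=[C:2]=[O:5]`, is carbon dioxide, built from C2, O5 and the carbonyl oxygen. The second, `O=[N+]([O-])c1ccc([C:4]#[N+:1][S-:8])o1`, is the nitrile sulfide: the furan-bearing C4 is triply bonded to N1, and N1 is bonded to S8, with a formal positive charge on N1 and a formal negative charge on S8.

Which bonds are gone, and which are new? C4-O5 breaks, and S8-C2 breaks. No pair of atoms is newly joined. C2-O5 rises to a double bond. C4-N1, a double bond in the ring, is a triple bond in the nitrile sulfide.

Only the level of the energy changes: the geometries are those of B3LYP-D3(BJ)/def2-SVP; by reaction energy is meant the difference between the separate, relaxed molecules of the two sides; the comparison is of electronic energies in the gas phase.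

The reaction energy of this step is 8.3 kcal/mol at B3LYP/def2-SVP, 12.8 kcal/mol at B3LYP-D3(BJ)/def2-SVP; that is a shift of +4.5 kcal/mol.

Within the class, over 261 counted steps, the shift has a median of +4.8 kcal/mol, eight of ten from +4.5 kcal/mol to +5.3 kcal/mol; this step, one of those counted, lies at the lower end of that span.

Given a further step of the class, add 4.8 kcal/mol to its reaction energy at B3LYP/def2-SVP to estimate the one at B3LYP-D3(BJ)/def2-SVP, allowing 0.5 kcal/mol, that span's farthest reach from its median; such a margin covers the move from one level to the other and says nothing of the error left at the second.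

This step by the rule: 8.3 kcal/mol plus 4.8 kcal/mol comes to 13.1 kcal/mol, against 12.8 kcal/mol at B3LYP-D3(BJ)/def2-SVP, 0.3 kcal/mol away, inside the margin. With the geometries unchanged, a better level, ωB97M-V/def2-TZVP, gives this step a reaction energy of +22.6 kcal/mol.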